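`Clc1ccccc1[C:3]#[N+:1][S-:9].CC(C)(C)[C:8]#[CH:7]`

Two bonds have to be made, C3-C7 and S9-C8, and the drawing marks none for breaking. A sceptic reads the reaction as drawn before anything else: `Clc1ccccc1[C:3]#[N+:1][S-:9].CC(C)(C)[C:8]#[CH:7]>>CC(C)(C)[c:8]1[s:9][n:1][c:3](-c2ccccc2Cl)[cH:7]1`. The step drawn here, read from left to right, is a 1,3-dipolar cycloaddition of a nitrile sulfide to an alkyne.

On the left, `Clc1ccccc1[C:3]#[N+:1][S-:9]` has C3 joined to N1 by a triple bond, and N1 carries S9; N1 bears the formal positive charge and S9 the formal negative one. C3 also carries a phenyl ring with a chlorine on the ring carbon next to the point of attachment. In `CC(C)(C)[C:8]#[CH:7]`, C8 and C7 are joined by a triple bond; C7 carries a hydrogen and C8 a tert-butyl group.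

The product has a five-membered ring. Walk round it: S9 is bonded to N1, N1 to C3, C3 to C7, C7 to C8, and C8 back to S9. The tert-butyl group stays on C8 and the chlorophenyl ring stays on C3. So S9 is bonded to the carbon with the tert-butyl group, and C3 to the carbon with the hydrogen. The formal charges on N1 and S9 are gone from the drawing.

Distances and energies have to come from the calculation. What follows is electronic energy at B3LYP-D3(BJ)/def2-SVP in the gas phase wherever nothing else is named, with each barrier counted from the complex of the two partners. By bond order is meant the Wiberg bond order in the IAO basis.

What separates C3 from C7, and S9 from C8, at the outset of the stretch in which the bonds change? 1% into the stretch of the path in which the bonds change, the electronic energy at B3LYP-D3(BJ)/def2-SVP in the gas phase stands at 11.6 kcal/mol above the complex of the two partners; C3-C7 is 2.55 Å long (bond order 0.07), S9-C8 is 3.07 Å long (0.06).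

Where, then, does the transition state lie? The transition state lies at 20% of the stretch of the path in which the bonds change; judged by how far the bond changes have come, the transition state is early.

How high does it stand? The calculation gives a 15.1 kcal/mol barrier in electronic energy above the complex of the two partners at B3LYP-D3(BJ)/def2-SVP in the gas phase, and beside it stands a 17.3 kcal/mol barrier in electronic energy above the complex of the two partners at ωB97M-V/def2-TZVP//B3LYP-D3(BJ)/def2-SVP in the gas phase. The path has a single stage.

Look again at C3-C7 and S9-C8. How long are they near the close of the stretch, and what bond orders do they carry? 99% into the stretch of the path in which the bonds change, the electronic energy at B3LYP-D3(BJ)/def2-SVP in the gas phase stands at 57.7 kcal/mol below the complex of the two partners; C3-C7 is 1.47 Å long (bond order 1.18), S9-C8 is 1.88 Å long (1.08). The point at 99% of that stretch is not the path's end: its energy stands 11.3 kcal/mol above the minimum at the product end of the path. The step carries a reaction energy of -69.0 kcal/mol in electronic energy between the minima at the two ends of the path at B3LYP-D3(BJ)/def2-SVP in the gas phase. With the geometries unchanged, a better level, ωB97M-V/def2-TZVP, gives this step a reaction energy of -78.3 kcal/mol.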